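`C[CH2:2]C.[H]/N=C/[N+:4]([C-:7]=C)=[CH2:3]`

C2-C7 and C3-H2 to make, C2-H2 to break: that is the job in `C[CH2:2]C.[H]/N=C/[N+:4]([C-:7]=C)=[CH2:3]>>[H]/N=C/[N:4]([C:7](=C)[CH:2](C)C)[CH3:3]`. A carbon-carbon bond forms, a carbon-hydrogen bond forms, a carbon-hydrogen bond breaks and a carbon-nitrogen double bond becomes a single bond: this step and the other members of its class, steps that start from two molecules, taken from a public data set and computed anew, share this pattern of bonds. Of a structure only the changing bonds, and which of them have an atom in common, decide on membership; 10 non-hydrogen atoms is the largest member's size.

What are you looking at? One partner is propane, and its central carbon, C2, carries two methyl groups and two hydrogens, one of them H2. The other partner bears two formal charges, plus on N4 and minus on C7. What does N4 hold? It holds three carbons: C3, a methylene carbon joined by a double bond; C7; and the carbon of an imine group whose nitrogen carries a hydrogen. C7 has two neighbours and no hydrogen: N4, and a terminal methylene carbon joined by a double bond. C3 and C7 are both bonded to N4, so the two atoms that receive something from propane stand one atom apart. Which atom of propane is at work? C2 alone: it gives up H2 and takes C7 in that place. What is new in the product? C3-N4 drops to a single bond, and C3, with the former H2 on it, is a methyl group on N4. C7 bears an isopropyl group, attached through C2. Both formal charges are gone.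

Gas phase, electronic energies, barriers from the separated molecules; the geometries come from B3LYP-D3(BJ)/def2-SVP. This step's barrier is 22.0 kcal/mol at B3LYP-D3(BJ)/def2-SVP and 26.2 kcal/mol at ωB97M-V/def2-TZVP: it moves by +4.2 kcal/mol. The 78 steps of its class computed alike show +3.1 kcal/mol in the median for that change, eight of ten between +1.0 kcal/mol and +6.3 kcal/mol: this step lies inside that span. A median move of +3.1 kcal/mol is less than the scatter around it: the allowance counts for more than the median; for a next step of this class computed alike, add the class's median to its barrier at B3LYP-D3(BJ)/def2-SVP and allow 3.2 kcal/mol either way for the barrier at ωB97M-V/def2-TZVP: the sum lay that near in eight of ten or more of the steps counted. Taken as it is, this step's barrier at B3LYP-D3(BJ)/def2-SVP misses the one at ωB97M-V/def2-TZVP by 4.2 kcal/mol; with the median added it reads 25.1 kcal/mol and misses by 1.1 kcal/mol: within the allowance. This step is one of the 78 steps counted.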